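Which groups sit at the reacting atoms of `N#Cc1cccc([C@H:8]2[CH:3]=[CH:6][CH2:2]2)c1>>N#Cc1cccc(/[CH:8]=[CH:3]\[CH:6]=[CH2:2])c1`? C8 is a saturated ring carbon that bears one hydrogen and a benzene ring, and that benzene ring carries a cyano group meta to C8. C2 is a methylene carbon with two hydrogens and no further substituent. C3 and C6 are the two alkene carbons of the ring, and each bears one hydrogen.

The step drawn here, read from left to right, is an electrocyclic ring opening of a cyclobutene.

How is the reactant built? In `N#Cc1cccc([C@H:8]2[CH:3]=[CH:6][CH2:2]2)c1` a four-membered carbocycle runs from C8 to C3, on to C6, on to C2 and back to C8. C3 and C6 share the double bond of that ring. C8 is the one stereocentre drawn. The benzene ring and the cyano group stand outside the carbocycle, and their bonds are drawn alike on both sides of the arrow.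

Which bonds change between the labelled atoms? C8-C2 breaks, and this opens the ring. C8-C3 rises to a double bond. C6-C2 rises to a double bond. C3-C6 drops to a single bond. Every hydrogen stays on the carbon that bears it in the reactant.

What is new in `[CH2:2]=[CH:6]/[CH:3]=[CH:8]\c1cccc(C#N)c1`? The ring is gone, and an open chain of four carbons stands in its place, with a double bond at each end. C8 now bears the benzene ring and one hydrogen and is no stereocentre any more, and C2 is a methylene end. As drawn, the benzene ring on C8 and the carbon C6 stand cis across the double bond between C8 and C3.

Geometries from B3LYP-D3(BJ)/def2-SVP; on them electronic energies in the gas phase, barriers from the reactant at its lowest located minimum. Between B3LYP/def2-SVP and B3LYP-D3(BJ)/def2-SVP this step's barrier moves by -0.9 kcal/mol: from 36.2 kcal/mol to 35.3 kcal/mol. Of its class 208 steps are computed alike: for them that move has a median of -0.7 kcal/mol, and eight of ten lie between -1.0 kcal/mol and +0.1 kcal/mol: this step lies inside that span. A next step of this class computed alike: its barrier at B3LYP/def2-SVP plus the class's median, give or take 0.8 kcal/mol, is what to expect at B3LYP-D3(BJ)/def2-SVP: it held in eight of ten or more of these steps. Held against this step: the sum, 35.5 kcal/mol, lies 0.2 kcal/mol from the barrier at B3LYP-D3(BJ)/def2-SVP, 35.3 kcal/mol: inside the allowance.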